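`CCC(=O)[C:2]1=[CH:3][O:9][C:7]1(C)C>>CCC(=O)[C:2]([CH:3]=[O:9])=[C:7](C)C`

`C[C:7]1(C)[O:9][CH:3]=[C:2]1C(F)(F)F>>C[C:7](C)=[C:2](C(F)(F)F)[CH:3]=[O:9]`

The pair shown is made of two reactions of a single class: from left to right as drawn, a four-electron ring opening of a 2H-oxete each time.

Both reactions begin with the same core: a four-membered ring of three carbons and one oxygen, with two methyl groups on one ring carbon. On the left-hand side of the propanoyl member and of the trifluoromethyl member alike, O9 links C3 to C7, C7 carries the two methyl groups, and C3-C2 is the ring's double bond. The right-hand side of each is an open chain with no ring left. Reading across the arrow, O9-C7 breaks. O9-C3 rises to a double bond, which makes C3 an aldehyde carbon. C2-C7 rises to a double bond, which puts the two methyl groups on one end of an alkene. C3-C2 drops to a single bond. The one group changed from one member to the other stands on C2: the propanoyl member has a propanoyl group there, joined through its carbonyl carbon, and the trifluoromethyl member has a trifluoromethyl group. On both sides of each reaction, that group sits on C2 itself, an atom whose bonds change. In the ring, C2 lies between C3 and C7; in the chain, it is double-bonded to C7 and carries C3 as the aldehyde carbon.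

Reaction energies are ranked with their signs, the more negative being the lower, and not ranked at 1.0 kcal/mol or less apart; the same structures, those optimised in the gas phase, are used in both media; what is compared throughout is the electronic reaction energy at B3LYP-D3(BJ)/def2-SVP; for both members the reaction energy is taken between the reactant and the product, each at its lowest located minimum, right-hand side less left-hand side.

The propanoyl member has a reaction energy of -16.0 kcal/mol in the gas phase, the trifluoromethyl member one of -21.1 kcal/mol: a difference of 5.1 kcal/mol, and the trifluoromethyl member lies lower.

In a conductor-like polarizable continuum model of toluene the propanoyl member shows a reaction energy of -16.5 kcal/mol, the trifluoromethyl member one of -21.4 kcal/mol, so that the trifluoromethyl member lies 4.9 kcal/mol lower.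

Run the trifluoromethyl member's reaction forwards and the propanoyl member's backwards, on paper: the energy of that exchange is the trifluoromethyl member's reaction energy less the propanoyl member's.

As the medium changes, the propanoyl member's reaction energy shifts by -0.5 kcal/mol, the trifluoromethyl member's by -0.3 kcal/mol; the difference was -5.1 kcal/mol and becomes -4.9 kcal/mol: a change of 0.2 kcal/mol.

For this class the count runs over 368 pairs, which draw on 264 reactions: signs aside, the median is 0.5 kcal/mol for a reaction energy's shift and 0.3 kcal/mol for a difference's change, and 0.6 kcal/mol bounds the change in eight pairs out of ten; a lower member can be named in the gas phase in 303 pairs: in the conductor-like model of toluene the same member is lower in 295, the other in none, and the call is too close in 8; this pair is part of that count.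

Given a further pair from this class, carry the difference in the gas phase over unchanged; eight times out of ten the difference in the conductor-like model of toluene lies within 0.6 kcal/mol of that; the lower member stays the lower in 295 of 303 pairs that can be ranked; one reaction energy alone shifts by 0.5 kcal/mol in the median, more than the 0.3 kcal/mol of a difference but short of double; what is measured is the change of medium, not the error of the continuum model.

This pair: a change of 0.2 kcal/mol in the difference, within the 0.6 kcal/mol that covers eight pairs in ten; in the gas phase as in the conductor-like model of toluene, the lower reaction energy belongs to the trifluoromethyl member.

How often such an estimate holds was counted on some computed cases of the class; for further cases it may hold less often.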